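`CO[C:1]1=[C:9]([Si](C)(C)C)[CH2:2][N:3]=[N:6][CH2:5]1`

Two groups mark the ring of the reactant. A methoxy group sits on C1 and a trimethylsilyl group on C9, and these two carbons are joined by the ring's carbon-carbon double bond. Next to C1 lies the methylene carbon C5, and next to C9 lies the methylene carbon C2. Each methylene is bonded in turn to one nitrogen, C5 to N6 and C2 to N3. N3 and N6 are joined by a double bond, and this closes a six-membered ring. Both substituents therefore sit on the carbons across the ring from the nitrogen pair.

The reaction as drawn runs `CO[C:1]1=[C:9]([Si](C)(C)C)[CH2:2][N:3]=[N:6][CH2:5]1>>CO[C:1]([C:9]([Si](C)(C)C)=[CH2:2])=[CH2:5].[N:3]#[N:6]`. As drawn, from left to right, this step is a retro-Diels-Alder loss of dinitrogen from a 3,6-dihydropyridazine to a diene.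

Two bonds break, C2-N3 and C5-N6. In the drawn product C2-C9 and C1-C5 are double bonds, C9-C1 is a single bond, and N3 and N6 have left as dinitrogen. The methoxy and trimethylsilyl groups stay on C1 and C9, while C2 and C5 become the two methylene ends of the diene. For the state of these bonds along the way, by bond order is meant the Wiberg bond order in the IAO basis, by charge the IAO charge.

From the structures alone, one would expect six electrons to move around the ring in a cyclic fashion. The forecaster concluded that the change should run through one transition state and one stage, with no diradical or zwitterion on the way. The forecaster reasoned that the strong triple bond of dinitrogen would make the step strongly exothermic, and it expected the transition state to be reached early for that reason. The forecaster argued that the nitrogen-nitrogen bond order would be rising while the carbon-nitrogen bonds loosen, and it judged that the barrier should stay below that of a cycloreversion expelling an alkene. The forecaster pictured the methoxy group on C1 as a donor that would relay partial positive character to C5, which is mistaken, since a donor there makes C5 the electron-rich end of the forming C1-C5 double bond; from that mistaken premise it inferred that C5-N6 should be the weaker of the two bonds. The trimethylsilyl group on C9 was thought to offer C2 no such help, and the forecaster concluded that C5-N6 would stretch ahead of C2-N3.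

Now the path itself, from the reactant end. What follows is electronic energy at B3LYP-D3(BJ)/def2-SVP in the gas phase wherever nothing else is named, with each barrier counted from the minimum at the reactant end of the path. The two carbon-nitrogen bonds of the ring are the ones to watch from here on. 1% into the stretch of the path in which the bonds change, the electronic energy at B3LYP-D3(BJ)/def2-SVP in the gas phase stands at 2.4 kcal/mol above the minimum at the reactant end of the path; C2-N3 is 1.54 Å long (bond order 0.91), C5-N6 is 1.59 Å long (0.89).

Where does the transition state lie, and how do those two bonds stand at it? The transition state comes at 28% of the stretch of the path in which the bonds change. 28% into the stretch of the path in which the bonds change, the electronic energy at B3LYP-D3(BJ)/def2-SVP in the gas phase stands at 9.2 kcal/mol above the minimum at the reactant end of the path; C2-N3 is 1.75 Å long (bond order 0.64), C5-N6 is 1.90 Å long (0.56).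

What does it cost to reach that point? The climb comes out as a 9.2 kcal/mol barrier in electronic energy above the minimum at the reactant end of the path at B3LYP-D3(BJ)/def2-SVP in the gas phase. Beside it stands a 12.6 kcal/mol barrier in electronic energy above the minimum at the reactant end of the path at ωB97M-V/def2-TZVP//B3LYP-D3(BJ)/def2-SVP in the gas phase. On the height of that climb, the blind forecast of 27.0 kcal/mol for the barrier in electronic energy above the minimum at the reactant end of the path at B3LYP-D3(BJ)/def2-SVP in the gas phase was 17.8 kcal/mol too high. Turning to the position of the saddle point: the blind forecast that the transition state would be early holds: judged by how far the bond changes have come, the transition state is early. The forecast that the path would run in one stage holds: the path has a single stage.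

Do the two carbon-nitrogen bonds change together or one after the other? The forecast that C5-N6 would change before C2-N3 along the path has the numbers leaning its way: they put C5-N6 ahead, though not by enough on every measure for a firm call.

The same two bonds deserve a second look at a point on the far side of the barrier. 52% into the stretch of the path in which the bonds change, the electronic energy at B3LYP-D3(BJ)/def2-SVP in the gas phase stands at 0.1 kcal/mol below the minimum at the reactant end of the path; C2-N3 is 2.01 Å long (bond order 0.28), C5-N6 is 2.13 Å long (0.25). The point at 52% of that stretch is not the path's end: its energy stands 34.9 kcal/mol above the minimum at the product end of the path. The calculation finds a reaction energy in electronic energy between the minima at the two ends of the path at B3LYP-D3(BJ)/def2-SVP in the gas phase that comes to -35.0 kcal/mol.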